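`CC[C:9]#[N+:3][CH-:6][C:1]1=[C:10]([CH3:2])CCC1`

The bonds to make and break here are H2-C9 and H2-C2, and you can read them off the labels: `CC[C:9]#[N+:3][CH-:6][C:1]1=[C:10]([CH3:2])CCC1>>CC/[CH:9]=[N:3]/[CH:6]=[C:1]1/CCC[C:10]1=[CH2:2]`. The step drawn here, read from left to right, is a [1,6] shift of hydrogen from a methyl group, cis to the dipole on the far carbon of the vinyl group, to the nitrile carbon of a C-vinyl nitrile ylide, giving a 2-azatriene. What is the starting molecule? It is a nitrile ylide: C9 is triply bonded to N3, which bears the positive charge, and N3 is singly bonded to C6, which bears the negative charge and one hydrogen. C9 carries an ethyl group. C6 is joined to C1, and C1 is double-bonded to C10; these two carbons are neighbours in a five-membered ring closed by three methylene groups. C10 bears the methyl carbon C2, and H2 is one of the three hydrogens on C2. What happens to H2? It passes from C2 to C9: H2-C2 breaks and H2-C9 forms. What do you find in the product? It carries no formal charges, and C9 holds the former H2 and the ethyl group and is double-bonded to N3. C1-C6 rises to a double bond, C10-C1 drops to a single bond, and C2-C10 rises to a double bond, leaving a methylene end on C10. All barriers rest on electronic energies from B3LYP-D3(BJ)/def2-SVP; the geometries are those optimised in the gas phase, and a solvent model enters by single-point energies on them; every barrier is taken from the reactant at its lowest located minimum. From the gas phase to a conductor-like polarizable continuum model of acetonitrile this step's barrier goes from 15.1 kcal/mol to 16.2 kcal/mol, and the shift is +1.1 kcal/mol. Taking the 166 counted steps of the class together, the shift of the barrier has +1.2 kcal/mol as its median and +0.8 kcal/mol to +1.5 kcal/mol as the span of eight in ten; this step is one of the counted; it lies within that span. If a further step of this class is in question, its barrier in the gas phase plus 1.2 kcal/mol stands for the one in the conductor-like model of acetonitrile; the margin that goes with the estimate is 0.4 kcal/mol, the span's greatest distance from the median; the margin tells how well the one medium's barrier can stand in for the other's, nothing on the continuum model's accuracy. On the present step 15.1 kcal/mol plus 1.2 kcal/mol comes out at 16.3 kcal/mol, while the conductor-like model of acetonitrile gives 16.2 kcal/mol; the gap, 0.1 kcal/mol, lies inside the margin; without the 1.2 kcal/mol of the rule the gap is 1.1 kcal/mol.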